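How far along its path does the saddle point of this step lie, and does the step go with its class?

Start at the reactant end of the path, before any bond has started to change. Here is the whole step as drawn: `C[BH-:6](C)[O+:3]=[C:4](C)c1cccc(Cl)c1>>C[B:6](C)[O:3][C@@H:4](C)c1cccc(Cl)c1`. The step drawn here, read from left to right, is a hydride shift from boron to carbon in the Lewis adduct of a borane and a carbonyl compound.

Take the left side of the arrow. B6 is the boron atom, and it has four neighbours: two methyl groups, the hydrogen H6 and the oxygen O3. It carries a formal negative charge. O3 carries the formal positive charge, and it is joined to B6 by a single bond and to C4 by a double bond. C4 is the carbon of the carbonyl group. It bears a methyl group and a benzene ring, and that ring has a chlorine atom meta to the ring carbon bonded to C4. The reacting atoms therefore form an open chain in the reactant: H6 on B6, B6 on O3, O3 on C4.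

Now read the right side. The former H6 is bonded to C4. H6-C4 is the new bond, and B6-H6 breaks, so one bond forms and one breaks. C4-O3 drops to a single bond. B6-O3 is drawn as a single bond on both sides of the arrow. O3 now links B6 and C4 through two single bonds, and the formal charges on B6 and O3 are gone. B6 keeps its two methyl groups and has three neighbours. C4 has four different groups around it: the former H6, O3, the methyl group and the chlorinated ring. The product is drawn with one definite configuration at C4. The methyl groups and the chlorinated ring pass through the step with their own bonds unchanged as drawn.

That leaves one thing to ask of the path: at the saddle point, how far have H6-C4 and B6-H6 come?

A bond's progress is the share made of its change in Wiberg bond order from end to end of the path; the energies, electronic, in the gas phase, at B3LYP-D3(BJ)/def2-SVP, count from the minimum at the reactant end of the path. The barrier comes to 12.8 kcal/mol, the reaction energy to -37.7 kcal/mol. At the saddle point H6-C4 measures 1.93 Å (bond order 0.10) and B6-H6 measures 1.27 Å (bond order 0.78). On the mean the two forming and breaking bonds have come 14% of their way at the saddle point; the 180 steps of its class computed alike show a median of 11%, eight of ten between 4% and 14%: this step lies at the upper edge of that span, within a point of its end. Of these steps the half with a reaction energy of -37.6 kcal/mol or under has its saddle points at a median of 12%, the other half at 9%: 3 points apart, the more downhill half the further along, but step by step the tie is weak (a correlation of -0.23 between reaction energy and progress; short of -0.50): in this class the two halves do not part clearly; this step is of the more downhill half. Its class beside two others computed alike, in the order of their median reaction energies; each gives that median and the median of how far the bonds have come at the saddle points: this step's own class, 180 steps: -37.6 kcal/mol, 11%; 38 steps of the kind a concerted [3,3] rearrangement of an O-allylic thiono compound to the S-allylic thiolo compound: -10.3 kcal/mol, 43%; 146 steps of the kind a 1,3-silyl shift of an allylsilane: +4.1 kcal/mol, 51%. Within 7 points of the median of this step's class: there lie eight of ten or more of its steps, and so much a next step of the class has to allow for.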